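`O=[C:5]1[CH2:1][C@@H:8](C2CC2)[O:4]1>>O=[C:5]=[O:4].C1CC1[CH:8]=[CH2:1]` and `CCC[C@H:8]1[CH2:1][C:5](=O)[O:4]1>>CCC[CH:8]=[CH2:1].O=[C:5]=[O:4]`.

Taken from left to right as drawn, the one reaction is a loss of carbon dioxide from a beta-lactone ([2+2] cycloreversion to an alkene) and so is the other.

The single change between the two structures is the group on C8: a cyclopropyl group in the cyclopropyl member, a propyl group in the propyl member. The cyclopropyl group is a ring of three carbons, the propyl group an open chain of three carbons. The left-hand side of each member is one molecule, a beta-lactone with a four-membered ring. In that ring, C5 carries the carbonyl oxygen and is bonded to C1 and O4, and C8 is bonded to C1 and O4. The right-hand side of each member is two molecules: carbon dioxide, which holds C5 and O4, and an alkene, which holds C8 and C1. Two bonds break, C1-C5 and C8-O4. C1-C8 rises to a double bond, and O4-C5 rises to a double bond. The varied group stands directly on C8, an atom whose bonds change, on both sides: on the ring carbon of the beta-lactone and on the alkene carbon.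

Structures are not part of the comparison: reactants and products are the gas-phase ones in both media; a difference of 1.0 kcal/mol or less is too close to call; above that, the lower reaction energy is the more negative or less positive one; neither the kind of energy nor the level changes: each number is an electronic reaction energy at B3LYP-D3(BJ)/def2-SVP; for both members the reaction energy is taken between the separate, relaxed molecules of the two sides, right-hand side less left-hand side.

In the gas phase, -8.2 kcal/mol is computed as the reaction energy of the cyclopropyl member, -6.9 kcal/mol as that of the propyl member; the difference comes to 1.3 kcal/mol, and the lower value belongs to the cyclopropyl member.

The cyclopropyl member has a reaction energy of -6.9 kcal/mol in a conductor-like polarizable continuum model of toluene, the propyl member one of -5.0 kcal/mol: a difference of 1.9 kcal/mol, and the cyclopropyl member lies lower.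

Subtracting the cyclopropyl member's reaction energy from the propyl member's gives the energy of a formal exchange: the propyl member's reaction forwards, the cyclopropyl member's backwards.

The step from the gas phase to the conductor-like model of toluene changes the reaction energy of the cyclopropyl member by +1.3 kcal/mol and that of the propyl member by +1.9 kcal/mol; the difference between the two changes by 0.6 kcal/mol, from +1.3 kcal/mol to +1.9 kcal/mol.

From 106 reactions of this class 196 pairs were formed and counted: a reaction energy shifts by 1.4 kcal/mol in the median, a difference by 0.3 kcal/mol (sizes only); eight in ten differences change by 0.5 kcal/mol at most; a lower member can be named in the gas phase in 140 pairs: in the conductor-like model of toluene the same member is lower in 133, the other in none, and the call is too close in 7; this pair was itself counted.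

If the pair is a new one of this class, carry the difference in the gas phase over unchanged; eight times out of ten the difference in the conductor-like model of toluene lies within 0.5 kcal/mol of that; the ranking is kept in 133 of 140 ranked pairs; one reaction energy alone shifts by 1.4 kcal/mol in the median, at least double the 0.3 kcal/mol of a difference; what is measured is the change of medium, not the error of the continuum model.

This pair: a change of 0.6 kcal/mol in the difference, outside the 0.5 kcal/mol that covers eight pairs in ten; and the cyclopropyl member keeps the lower reaction energy from the gas phase to the conductor-like model of toluene.

How often such an estimate holds was counted on some computed cases of the class; for further cases it may hold less often.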